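I start with what is drawn. The dipole is `[O-:4][N+:1]#[C:2]Cl`: C2 carries a chlorine, N1 sits in the middle with a formal positive charge, O4 ends the chain with a formal negative one. The partner is `COC(=O)C1=CC(=O)[CH:7]=[CH:8]C1=O`, a six-membered ring with two carbonyl groups. C7 and C8 are joined by a double bond, each bears one hydrogen, and each stands next to one of the carbonyl carbons. The ester group sits on the other double bond of that ring.

Which bonds must change? C2-C7 forms. O4-C8 forms. C7-C8 drops to a single bond, and N1-C2 drops from a triple to a double bond. The reacting atoms form a ring of five atoms at the saddle point, and I arrive at `COC(=O)C1=CC(=O)[C@H]2C(Cl)=NO[C@H]2C1=O`.

How high, how far down? The forecaster reasoned that two carbonyl neighbours leave the alkene short of electrons and ready for the dipole. It reasoned that a linear dipole needs only some bending, so the climb should be fairly easy. The forecaster thought that trading two pi bonds for two sigma bonds should release a lot of energy. It expected this release to be tempered by the lost conjugation of the six-membered ring.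

Now I need a convention: energies are given in electronic energy at ωB97M-V/def2-TZVP//B3LYP-D3(BJ)/def2-SVP in the gas phase, unless something else is named, and a barrier is counted from the separated molecules. For this saddle point the calculation finds a barrier in electronic energy above the separated molecules at ωB97M-V/def2-TZVP//B3LYP-D3(BJ)/def2-SVP in the gas phase that comes to 5.5 kcal/mol. On the climb, the blind forecast of 12.0 kcal/mol for the barrier in electronic energy above the separated molecules at ωB97M-V/def2-TZVP//B3LYP-D3(BJ)/def2-SVP in the gas phase lies 6.5 kcal/mol over the calculated value. The other side of the hill comes out as a reaction energy of -51.6 kcal/mol in electronic energy between the separate, relaxed molecules of the two sides at ωB97M-V/def2-TZVP//B3LYP-D3(BJ)/def2-SVP in the gas phase. The blind forecast of -35.0 kcal/mol for the reaction energy in electronic energy between the separate, relaxed molecules of the two sides at ωB97M-V/def2-TZVP//B3LYP-D3(BJ)/def2-SVP in the gas phase lies 16.6 kcal/mol over the calculated value.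

That was bare electronic energy. I go through the kinds one by one. With zero-point energy, going from electronic energy to electronic energy with zero-point energy at B3LYP-D3(BJ)/def2-SVP in the gas phase moves the barrier, counted from the separated molecules, by 0.7 kcal/mol, which counts as about the same. Next step, going from electronic energy to enthalpy at B3LYP-D3(BJ)/def2-SVP in the gas phase moves the barrier, counted from the separated molecules, by 0.2 kcal/mol, which counts as about the same. Then the free energy: going from electronic energy to free energy (harmonic, 1 atm) at B3LYP-D3(BJ)/def2-SVP in the gas phase raises the barrier, counted from the separated molecules, by 14.0 kcal/mol.

Soft vibrations are my next worry. After Grimme, each vibration's entropy lies between that of a harmonic oscillator and that of a free rotor, the softer the vibration the closer to the rotor, while zero-point energy and enthalpy stay harmonic. Treated that way, I have a barrier in free energy (low modes after Grimme, 1 atm) above the separated molecules at ωB97M-V/def2-TZVP//B3LYP-D3(BJ)/def2-SVP in the gas phase that comes to 19.1 kcal/mol. Changing the standard state as well, I get a barrier in free energy (low modes after Grimme, 1 M) above the separated molecules at ωB97M-V/def2-TZVP//B3LYP-D3(BJ)/def2-SVP in the gas phase that comes to 17.2 kcal/mol.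

One question is left: from where do I count? With the other starting point, the same saddle point has a barrier in electronic energy above the complex of the two partners at ωB97M-V/def2-TZVP//B3LYP-D3(BJ)/def2-SVP in the gas phase that comes to 11.6 kcal/mol. In free energy I find a barrier in free energy (low modes after Grimme, 1 atm) above the complex of the two partners at ωB97M-V/def2-TZVP//B3LYP-D3(BJ)/def2-SVP in the gas phase that comes to 12.9 kcal/mol. As for the distance between the two zeros, counted from the complex of the two partners the barrier in electronic energy at B3LYP-D3(BJ)/def2-SVP in the gas phase is 8.2 kcal/mol higher than counted from the separated molecules. Keep basis-set superposition in mind: with a double-zeta basis, partners that sit close use each other's basis functions, so the complex and the saddle point both come out a few kcal/mol too low relative to the separated molecules.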